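What could the forecaster see, and what not? It saw the structures and the bonds that change, and it saw no number of the calculation. The step before it was this: `C[S@:5](=[O:9])[C:4]1(CC#N)CCCCC[CH2:6]1>>C[S:5][OH:9].N#CC[C:4]1=[CH:6]CCCCC1`.

As drawn, from left to right, this step is a sulfoxide syn elimination.

What do the structures show? The sulfoxide carries a methyl group on sulfur, and its ring has seven members. C4 bears S5, the cyanomethyl group and two ring bonds. Its ring neighbour C6 bears H6. H6-O9 forms, H6-C6 breaks and C4-S5 breaks, C6-C4 rises to a double bond, and S5-O9 drops to a single bond. The two products are `CSO` and `N#CCC1=CCCCCC1`.

What should the barrier be? The forecaster reasoned that the sulfinyl group on a fully substituted carbon would be weakly held. The forecaster judged the cyanomethyl group roughly neutral. The forecaster thought the ring would let H6 reach O9 at small cost. The forecaster concluded that the tertiary centre would lower the barrier somewhat.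

What should the transition state look like? C4-S5 should be stretched beyond its normal length yet not severed. H6 should stand past the midpoint toward O9 and should still be shared with C6. The forecaster concluded that the transition state would be central.

How high is the climb in the calculation? Unless the sentence names something else, read every energy as electronic energy at ωB97M-V/def2-TZVP on geometries from B3LYP-D3(BJ)/def2-SVP in the gas phase and every barrier as measured from the reactant at its lowest located minimum. The balance of the step comes to a 13.7 kcal/mol reaction energy between the separate, relaxed molecules of the two sides, in electronic energy at ωB97M-V/def2-TZVP//B3LYP-D3(BJ)/def2-SVP in the gas phase. The calculation finds a barrier that comes to 31.3 kcal/mol above the reactant at its lowest located minimum, in electronic energy at ωB97M-V/def2-TZVP//B3LYP-D3(BJ)/def2-SVP in the gas phase. The blind forecast of 28.0 kcal/mol for the barrier in electronic energy above the reactant at its lowest located minimum at ωB97M-V/def2-TZVP//B3LYP-D3(BJ)/def2-SVP in the gas phase was 3.3 kcal/mol too low.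

Where does H6 stand at the top of that climb? H6 sits on C6 with H6-C6 measuring 1.10 Å at the reactant end of the path. The optimised structure of the transition state has H6-C6 measuring 1.30 Å at the transition state and H6-O9 measuring 1.31 Å. The forecast of 1.35 Å for H6-O9 was 0.04 Å too long, which counts as a hit. The path ends with H6-O9 measuring 0.98 Å at the product end of the path.

What of the bond between sulfur and the ring? The path opens with C4-S5 measuring 1.92 Å at the reactant end of the path. The computed transition state has C4-S5 measuring 2.51 Å at the transition state. The forecast of 2.30 Å for C4-S5 was 0.21 Å too short.

What do the atoms carry on the way up? Bond orders are Wiberg bond orders in the IAO basis and charges are IAO charges, at B3LYP-D3(BJ)/def2-SVP. Sulfur, S5, carries a charge of 1.00 e on S5 at the reactant end of the path and a charge of 0.59 e on S5 at the transition state. Oxygen, O9, carries a charge of -0.87 e on O9 at the reactant end of the path and a charge of -0.70 e on O9 at the transition state.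

What moves in the mode that crosses the top? The transition state has a single imaginary frequency of 939i cm-1. Of the stretching of the three forming and breaking bonds in the imaginary mode, H6-O9 makes up 54%. Of the stretching of the three forming and breaking bonds in the imaginary mode, H6-C6 makes up 46%. Of the stretching of the three forming and breaking bonds in the imaginary mode, C4-S5 makes up 1%.

How far has each bond come at the transition state? The bonds to H6 show a bond order of 0.50 for H6-C6 at the transition state and a bond order of 0.38 for H6-O9. The bond order of C4-S5 at the transition state, 0.35, is smaller than that of H6-C6, 0.50. The ring bond between the two carbons shows a bond order of 1.32 for C6-C4 at the transition state. H6-O9 stands at 46% of its change in bond order, and H6-C6 stands at 48% of its change in bond order. By bond order, H6 stands just short of the midpoint, not past it toward O9 as the forecaster guessed. C4-S5 stands at 56% of its change in bond order. Along the path H6-C6 and H6-O9 change together, and at the transition state, H6-C6 and H6-O9 are about equally far along. The path runs in one stage. The three forming and breaking bonds have made 50% of their change in bond order on average at the transition state, with a synchronicity of 0.94 at the transition state. The blind forecast that the transition state would be central holds: the transition state is central.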